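What does the forecaster have on the board? It has the two structures, the bonds that change, the level and the medium, and every number of the calculation stays hidden from it. Let us write down what it sees: `C[C:6](Cl)=[CH2:9].N#Cc1cccc([C:3](=[O:7])[O:4][OH:5])c1>>C[C@:6]1(Cl)[CH2:9][O:5]1.N#Cc1cccc([C:3]([OH:7])=[O:4])c1`. As drawn, from left to right, this step is an epoxidation of an alkene by a peracid (the Prilezhaev reaction). Partner A is `[CH2:9]=[C:6](C)Cl`, which bears C6 and C9, and partner B is `N#Cc1cccc([C:3](=[O:7])[O:4][OH:5])c1`, which bears C3, O4, O5, O7 and H5.

We read the drawing slowly. O5 carries H5 and is joined through O4 to C3, and C3 also bears the double-bonded O7. C6 carries the chlorine and a methyl group, and it is double-bonded to the methylene end C9. The ring drawn in the product has three members. C9-O5, C6-O5 and H5-O7 form, while O5-H5 and O5-O4 break. In the same step C9-C6 drops to a single bond, C3-O7 drops to a single bond, and O4-C3 rises to a double bond.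

Now we follow the forecaster through the substituents. It reasoned that the cyano group on the ring should weaken O5-O4 and make the peracid more electrophilic. It thought the chlorine on C6 would make the double bond a poorer nucleophile, and it assumed the methyl on C6 would only partly compensate. The forecaster judged that the nucleophilicity of the alkene would dominate, so the barrier should sit somewhat above that of a simple alkylated alkene. It expected an entropic cost on top of that, from two molecules entering a tight cyclic arrangement. The forecaster expected the proton transfer to trail the oxygen transfer. H5 should stay essentially bonded to O5 with a slight stretch. O5-O4 should be well on the way to cleavage. The forecaster pictured the forming carbon-oxygen bonds as still long and asymmetric. It concluded from both that the transition state would be central.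

Let us go to the saddle point itself. The calculation locates it with a single imaginary frequency of 439i cm-1, and the path has a single stage.

We begin with the proton. The peracid offers O5-H5 measuring 0.99 Å at the reactant end of the path, and the saddle point has O5-H5 measuring 1.01 Å at the transition state. The forecast of 1.02 Å for O5-H5 is 0.01 Å longer than the calculated value and counts as a hit. On the receiving side we see H5-O7 measuring 1.64 Å.

Next is the peroxide link, with O5-O4 measuring 1.42 Å at the reactant end of the path and then O5-O4 measuring 1.83 Å at the transition state. The forecast of 1.88 Å for O5-O4 is 0.05 Å longer than the calculated value and counts as a hit.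

That leaves the two contacts to the alkene carbons. C6-O5 at the transition state, 2.27 Å, is longer than C9-O5, 1.96 Å. The finished ring has C9-O5 measuring 1.45 Å at the product end of the path and C6-O5 measuring 1.41 Å.

Now we change the ruler. Bond orders are Wiberg bond orders in the IAO basis and charges are IAO charges, at B3LYP-D3(BJ)/def2-SVP. The bond order of C9-O5 at the transition state, 0.38, is larger than that of C6-O5, 0.20. The bond order of O5-H5 at the transition state, 0.72, is larger than that of O5-O4, 0.51. Around the carbonyl carbon and the old double bond we mark a bond order of 1.31 for O4-C3 at the transition state, a bond order of 1.56 for C3-O7 and a bond order of 1.49 for C9-C6. We can write the progress of each bond beside it. O5-O4 has covered 48% of the way to its product bond order, and C9-O5 has covered 41% of the way to its product bond order. C6-O5 has covered 21% of the way to its product bond order, H5-O7 has covered 14% of the way to its product bond order, and O5-H5 has covered 9% of the way to its product bond order. The several forming and breaking bonds have made 26% of their change in bond order on average. The blind forecast that the transition state would be central does not hold: this is an early transition state.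

What is moving at the top of the pass? C9-O5 makes up 44% of the stretching of the several forming and breaking bonds in the imaginary mode, and O5-O4 makes up 32% of the stretching of the several forming and breaking bonds in the imaginary mode. C6-O5 makes up 22% of the stretching of the several forming and breaking bonds in the imaginary mode. O5-H5 makes up 0% of the stretching of the several forming and breaking bonds in the imaginary mode.

We turn to the electrons of the two partners. The board gets the HOMO of partner A at -6.9 eV at B3LYP-D3(BJ)/def2-SVP and the LUMO of partner B at -2.5 eV at B3LYP-D3(BJ)/def2-SVP. The gap from the HOMO of partner A to the LUMO of partner B at B3LYP-D3(BJ)/def2-SVP, 4.4 eV, is smaller than the gap from the HOMO of partner B to the LUMO of partner A at B3LYP-D3(BJ)/def2-SVP, 7.9 eV. Between the partners, partner A has given up 0.35 e of charge at the transition state, and partner B has taken up 0.35 e of charge at the transition state.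

We need energies now, so we fix the convention. Unless something else is named, an energy here is a free energy (low modes after Grimme, 1 atm) at ωB97M-V/def2-TZVP on geometries from B3LYP-D3(BJ)/def2-SVP in the gas phase, and a barrier is counted from the separated molecules. Let us split the saddle point into its two distorted partners. The 2.0 kcal/mol of electronic energy to distort partner A, the 27.0 kcal/mol of electronic energy to distort partner B and the electronic interaction energy of -16.8 kcal/mol between them add up to the barrier of 12.2 kcal/mol in electronic energy above the separated molecules at B3LYP-D3(BJ)/def2-SVP in the gas phase. Across the whole step we have a reaction energy of -49.9 kcal/mol in free energy (low modes after Grimme, 1 atm) between the separate, relaxed molecules of the two sides at ωB97M-V/def2-TZVP//B3LYP-D3(BJ)/def2-SVP in the gas phase.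

Now the climb in free energy, level by level. On the geometries optimised at B3LYP-D3(BJ)/def2-SVP, the saddle point's and those of the minima on both sides, the barrier in free energy (low modes after Grimme, 1 atm) above the separated molecules in the gas phase comes to 24.7 kcal/mol at B3LYP-D3(BJ)/def2-SVP, 25.8 kcal/mol at B3LYP-D3(BJ)/def2-TZVP, 33.1 kcal/mol at ωB97X-D/6-311+G(d,p), 35.6 kcal/mol at ωB97X-D/def2-TZVP and 35.8 kcal/mol at ωB97M-V/def2-TZVP. The blind forecast of 27.0 kcal/mol for the barrier in free energy (low modes after Grimme, 1 atm) above the separated molecules at ωB97M-V/def2-TZVP//B3LYP-D3(BJ)/def2-SVP in the gas phase lies 8.8 kcal/mol under the calculated value.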